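`O=[c:8]1[o:6][c:4](-c2ccc(-c3ccccc3Cl)s2)[n:5][s:1]1`

Start with what sits on the ring. C4 carries a thiophene ring, and the far end of that thiophene carries an ortho-chlorophenyl group. Next to C4 stand O6 and N5, and N5 is joined to S1. C8 is the ring carbonyl carbon, held between O6 and S1.

The step as drawn is `O=[c:8]1[o:6][c:4](-c2ccc(-c3ccccc3Cl)s2)[n:5][s:1]1>>O=[C:8]=[O:6].Clc1ccccc1-c1ccc([C:4]#[N+:5][S-:1])s1`. The step drawn here, read from left to right, is a loss of carbon dioxide from a 1,3,4-oxathiazol-2-one to a nitrile sulfide. Two ring bonds break, C4-O6 and S1-C8. C8 leaves with O6 and its carbonyl oxygen as carbon dioxide, while C4, N5 and S1 remain on the thiophene.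

From the structures alone, how high should this climb be? The forecaster reasoned that the thiophene on C4 would share the nitrile character developing in the transition state. The forecaster reasoned that this sharing would lower the barrier somewhat. The forecaster pictured a contest between the stability of carbon dioxide and the cost of making a high-energy dipole. For the end of the step, the forecaster reasoned that carbon dioxide would be very stable and that the nitrile sulfide would be energetic. The forecaster concluded that the two effects would roughly cancel in electronic energy, with the products ending slightly uphill.

Now for the calculation. Barriers are counted from the reactant at its lowest located minimum; unless something else is named they are given in electronic energy, in the gas phase, at ωB97M-V/def2-TZVP//B3LYP-D3(BJ)/def2-SVP. For this step the calculation arrives at a 42.4 kcal/mol barrier in electronic energy above the reactant at its lowest located minimum at ωB97M-V/def2-TZVP//B3LYP-D3(BJ)/def2-SVP in the gas phase. The blind forecast of 33.0 kcal/mol for the barrier in electronic energy above the reactant at its lowest located minimum at ωB97M-V/def2-TZVP//B3LYP-D3(BJ)/def2-SVP in the gas phase was 9.4 kcal/mol too low. The count can also begin at the minimum at the reactant end of the path, and from that start the climb comes out as a 41.8 kcal/mol barrier in electronic energy above the minimum at the reactant end of the path at ωB97M-V/def2-TZVP//B3LYP-D3(BJ)/def2-SVP in the gas phase.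

Next, hold the structures fixed and change only the method. Across the methods, with the saddle point and the minima on both sides kept as optimised at B3LYP-D3(BJ)/def2-SVP, the barrier in electronic energy above the reactant at its lowest located minimum in the gas phase comes to 34.0 kcal/mol at B3LYP-D3(BJ)/def2-SVP, 33.5 kcal/mol at B3LYP-D3(BJ)/def2-TZVP, 39.2 kcal/mol at M06-2X/6-311+G(d,p), 41.1 kcal/mol at M06-2X/def2-TZVP and 42.4 kcal/mol at ωB97M-V/def2-TZVP. Each of these can be set against the starting method. Going from B3LYP-D3(BJ)/def2-SVP to B3LYP-D3(BJ)/def2-TZVP//B3LYP-D3(BJ)/def2-SVP, in electronic energy in the gas phase, moves the barrier, counted from the reactant at its lowest located minimum, by 0.5 kcal/mol, which counts as about the same. In the same way, going from B3LYP-D3(BJ)/def2-SVP to M06-2X/6-311+G(d,p)//B3LYP-D3(BJ)/def2-SVP, in electronic energy in the gas phase, raises the barrier, counted from the reactant at its lowest located minimum, by 5.2 kcal/mol, and going from B3LYP-D3(BJ)/def2-SVP to M06-2X/def2-TZVP//B3LYP-D3(BJ)/def2-SVP, in electronic energy in the gas phase, raises the barrier, counted from the reactant at its lowest located minimum, by 7.1 kcal/mol.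

Solvent comes last. For acetonitrile, going from the gas phase to a conductor-like polarizable continuum model of acetonitrile at B3LYP-D3(BJ)/def2-SVP, in electronic energy, lowers the barrier, counted from the reactant at its lowest located minimum, by 1.3 kcal/mol, and going from the gas phase to the SMD (solvation model based on density) continuum model of acetonitrile at B3LYP-D3(BJ)/def2-SVP, in electronic energy, lowers the barrier, counted from the reactant at its lowest located minimum, by 1.4 kcal/mol. For toluene, going from the gas phase to a conductor-like polarizable continuum model of toluene at B3LYP-D3(BJ)/def2-SVP, in electronic energy, moves the barrier, counted from the reactant at its lowest located minimum, by 0.7 kcal/mol, which counts as about the same, and going from the gas phase to the SMD (solvation model based on density) continuum model of toluene at B3LYP-D3(BJ)/def2-SVP, in electronic energy, moves the barrier, counted from the reactant at its lowest located minimum, by 0.9 kcal/mol, which counts as about the same.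

Last comes where the step leads. The path ends with a reaction energy of 17.8 kcal/mol in electronic energy between the minima at the two ends of the path at ωB97M-V/def2-TZVP//B3LYP-D3(BJ)/def2-SVP in the gas phase. The same two ends carry a reaction energy of 7.6 kcal/mol in electronic energy between the minima at the two ends of the path at B3LYP-D3(BJ)/def2-SVP in the gas phase. The separate molecules come to a reaction energy of 22.1 kcal/mol in electronic energy between the separate, relaxed molecules of the two sides at ωB97M-V/def2-TZVP//B3LYP-D3(BJ)/def2-SVP in the gas phase. The blind forecast of 10.0 kcal/mol for the reaction energy in electronic energy between the separate, relaxed molecules of the two sides at ωB97M-V/def2-TZVP//B3LYP-D3(BJ)/def2-SVP in the gas phase was 12.1 kcal/mol too low.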